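`FC(F)(F)[C:5]#[N+:2][S-:3].C1C[C:8](=[O:9])CCO1`

The bonds C5-O9 and S3-C8 have to be made in `FC(F)(F)[C:5]#[N+:2][S-:3].C1C[C:8](=[O:9])CCO1>>FC(F)(F)[C:5]1=[N:2][S:3][C:8]2(CCOCC2)[O:9]1`: what happens at the labelled atoms, and how high is the barrier of the step?

As drawn, from left to right, this step is a 1,3-dipolar cycloaddition of a nitrile sulfide to a carbonyl group.

One reactant, `FC(F)(F)[C:5]#[N+:2][S-:3]`, is the nitrile sulfide: a chain of C5, N2 and S3 with a triple bond between C5 and N2, a formal positive charge on N2 and a formal negative charge on S3. C5 carries a trifluoromethyl group. The other reactant, `C1C[C:8](=[O:9])CCO1`, is a ketone whose six-membered ring holds five carbons and one ether oxygen, with two methylene groups on each side between C8 and that oxygen. C8 holds O9 by a double bond. C5-O9 joins the carbonyl oxygen to the nitrile carbon, and S3-C8 joins the sulfur end to the carbonyl carbon. O9-C8 drops to a single bond. C5-N2 is drawn as a double bond in the product, `FC(F)(F)[C:5]1=[N:2][S:3][C:8]2(CCOCC2)[O:9]1`, which has no formal charges. Its new five-membered ring runs C5, N2, S3, C8, O9, and C8 is the one atom that this ring shares with the six-membered ring.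

A solvent model enters by single points alone, on the geometries optimised in the gas phase; barriers are heights above the separated molecules; the barriers told here are electronic energies, all at B3LYP-D3(BJ)/def2-SVP. The barrier of this step is 3.8 kcal/mol in the gas phase, 5.2 kcal/mol in a conductor-like polarizable continuum model of toluene; that makes a shift of +1.4 kcal/mol. Among the steps counted for the class, 52 in all, the shifts centre on a median of +1.9 kcal/mol, with eight of ten inside +1.2 kcal/mol to +2.7 kcal/mol; this step belongs to those counted and lies within that span. With a further step of the class in view, the barrier in the conductor-like model of toluene is estimated as the one in the gas phase plus 1.9 kcal/mol; the margin that goes with the estimate is 0.8 kcal/mol (so far does the span reach from its median); the margin takes up the spread of the shift: how near a continuum model comes to a real solvent is another matter. This step's barrier by the rule is 3.8 kcal/mol plus 1.9 kcal/mol, which is 5.7 kcal/mol; in the conductor-like model of toluene the calculation finds 5.2 kcal/mol, so that 0.5 kcal/mol lies between the two, inside the margin; had nothing been added, 1.4 kcal/mol would lie between the two.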